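`c1ccc(CCCOc2ccc3c(c2)CCC[C:3]3=[O:1])cc1.[RuH:6]<-1<-2<-3<-4<-5<-6(<-[c]7([cH]1[c]2(C)[cH]3[c]4([cH]57)C)C)[N](S(=O)(=O)c1ccc(cc1)C)CC[NH2:4]6`

On both sides of this step the ring ligand and the diamine stay on Ru6, and the phenylpropoxy group stays on the fused aromatic ring. The ketone is a phenylpropoxy tetralone, drawn here with its ruthenium hydride partner: `c1ccc(CCCOc2ccc3c(c2)CCC[C:3]3=[O:1])cc1.[RuH:6]<-1<-2<-3<-4<-5<-6(<-[c]7([cH]1[c]2(C)[cH]3[c]4([cH]57)C)C)[N](S(=O)(=O)c1ccc(cc1)C)CC[NH2:4]6>>c1ccc(CCCOc2ccc3c(c2)CCC[C@@H:3]3[OH:1])cc1.[Ru:6]1<-2<-3<-4<-5<-6([N](CC[NH:4]1)S(c1ccc(C)cc1)(=O)=O)<-[cH]1[c]2(C)[cH]3[c]4([cH]5[c]61C)C`. In the starting complex Ru6 carries mesitylene and a tosylated ethylenediamine, and H6 and N4 are both bonded to the metal, with H4 on N4. What happens here is the reduction of a carbonyl group by a ruthenium hydride and the amine bound beside it. In the drawing C3-H6 and O1-H4 form while Ru6-H6 and N4-H4 break. The origin of the energies and geometries is OrbMol v2, which is a neural network potential. At the start and at the end the two molecules lie together as a single complex. In the arrangement computed, the aromatic ring on C3 points away from the ring ligand of Ru6.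

The forecaster had the drawing, the kind of step, the method and a note on the starting form, but no number. The forecaster took the neutral metal hydride for a good donor, with the ring ligand pushing electron density onto Ru6 and the sulfonyl-bearing nitrogen withdrawing some. It reasoned that the metal acidified the N4-H4 proton, which held O1 by a hydrogen bond and left little reorganisation to do. It judged the ketone a weak partner, as C3 is conjugated with the fused aromatic ring, the alkoxy group para to the carbonyl donates into it, and pyramidalising C3 costs that conjugation. It also expected a little strain from a lost edge-to-face contact, and it settled on a moderate barrier. The forecaster pictured a concerted but asynchronous transfer, with the hydride moving first and the proton following as O1 gained charge. It weighed the favourable reduction of the carbonyl against the unsaturated metal amide left behind and the lost aryl conjugation. It credited the amide nitrogen with pi donation and a hydrogen bond from the new alcohol, and concluded that the step ran mildly uphill.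

OrbMol v2 aims to copy ωB97M-V/def2-TZVPD, and a small network taught at that level on similar steps corrected its electronic energies. Electronic energies contain no zero-point energy, and a hydrogen moves in this step. Barriers are counted from the starting form, in gas-phase electronic energy. The calculation returns a climb of 20.2 kcal/mol to the saddle point. The start is one located arrangement of the partners, in one conformer, which need not be the lowest. For the barrier the guess was 10.0 kcal/mol, 10.2 kcal/mol too low. The second minimum sits 11.7 kcal/mol above the first; the guess for end minus start, 4.0 kcal/mol, lay 7.7 kcal/mol too low. The final form faces a return barrier of 8.5 kcal/mol.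

The hydride still bridges metal and carbon at the saddle point, nearer to carbon, while the proton is on the move. C3-H6 is 1.24 Å at the top of the barrier; the guess for C3-H6 in the transition structure, 1.60 Å, was 0.36 Å too long. Ru6-H6 stands at 1.88 Å at the top of the barrier; on Ru6-H6 at the transition state the forecaster offered 1.72 Å, which is 0.16 Å too short. N4-H4 reads 1.19 Å at the top of the barrier, and at the top of the barrier O1-H4 reads 1.31 Å. At the top of the barrier O1-C3 is 1.33 Å, and Ru6-N4 is 2.09 Å at the top of the barrier. The angle Ru6-H6-C3 is 150° at the top of the barrier, and at the top of the barrier the angle N4-H4-O1 comes to 164°. The path runs through to the alcohol, and it is less sure that no ion pair, with the hydride alone moved, lies on the way behind a saddle point of its own. Bond lengths at the start and the end are left out, as too few were checked.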